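Structures first, as drawn: `C/[N+:8]([CH2-:9])=[CH:5]/C#N.CC(C)(C)[CH:2]=[CH2:6]>>CC(C)(C)[C@H:2]1[C@@H:5](C#N)[N:8](C)[CH2:9][CH2:6]1`. In the azomethine ylide `[CH2-:9]/[N+:8](C)=[CH:5]\C#N`, N8 stands in the middle and carries a methyl group and a formal positive charge. On one side of N8 sits C9, a methylene end with a formal negative charge. On the other side, joined by a double bond, sits C5, which carries one hydrogen and the cyano group. So the three-atom chain C5, N8, C9 has one end with a substituent and one end with none. The partner `[CH2:6]=[CH:2]C(C)(C)C` also has two different ends: C2 carries one hydrogen and the tert-butyl group, and C6 is a terminal methylene.

Which end meets which? The product `C[N:8]1[CH2:9][CH2:6][C@@H:2](C(C)(C)C)[C@H:5]1C#N` answers that. The carbon with the cyano group is now bonded to the carbon with the tert-butyl group, and the two methylene carbons are bonded to each other. By label, C5-C2 forms and C9-C6 forms, and C2-C6 drops to a single bond. The ylide's carbon-nitrogen double bond is single in the product as drawn, and the formal charges are gone: the nitrogen is a neutral ring amine that still carries its methyl group. The ring of the product has five atoms, four carbons and one nitrogen. Going round it from the nitrogen: the cyano-bearing carbon, the tert-butyl-bearing carbon, then the two methylene carbons, the second of which closes back onto the nitrogen. The two substituted ring carbons are neighbours, and each is a stereocentre as drawn. The cyano group, the methyl group and the tert-butyl group each stay on the atom they started on.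

The saddle point of this step has the exo shape. How high is it?

Energies are electronic, at B3LYP-D3(BJ)/def2-SVP; the barrier is counted from the complex of the two partners; each number in a solvent rests on single points at the gas-phase geometries and is set against the gas phase; 0.5 kcal/mol or less counts as about the same. The calculation finds a barrier of 8.2 kcal/mol in the gas phase. Acetonitrile raises the barrier by 1.2 kcal/mol in the conductor-like model and raises it by 1.1 kcal/mol in SMD. Toluene raises the barrier by 0.7 kcal/mol in the conductor-like model and raises it by 0.6 kcal/mol in SMD. Between the two solvents in the conductor-like model the barrier differs by 0.5 kcal/mol, which counts as about the same. Charges are IAO charges. The labelled atoms are C2 and C6 of the alkene and C5, N8 and C9 of the azomethine ylide: at them C5-C2 and C9-C6 form and C2-C6 drops to a single bond. At the transition state the labelled atoms bear 0.19 e less charge, signs aside, than at the reactant end of the path. Of every 100 steps computed alike whose labelled atoms bear over 0.10 e less charge, signs aside, at the transition state, acetonitrile in the conductor-like model lowers the barrier in 31, leaves it about the same in 36 and raises it in 33: this step is one of the 33 with the higher barrier; in SMD acetonitrile raises this step's barrier.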